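What the forecaster could see were the structures and the bonds that change; what it lacked was any number of the calculation. The reaction as drawn is `c1(C[N:3]([C@@H]2C[C@H]3C[C@H](C3(C)C)[C@H]2C)CCC[CH2:7][Br:2])c[nH]nc1C>>[C@H]12C[C@@H]([C@@H](C)[C@@H](C2)[N+:3]2(Cc3c(n[nH]c3)C)CCC[CH2:7]2)C1(C)C.[Br-:2]`. As drawn, the step is a displacement of bromide by an amine of the same chain, which closes a ring. The drawn product holds a five-membered ring around a positively charged nitrogen, beside a bromide ion. N3-C7 forms and C7-Br2 breaks.

What can anyone infer from that alone? The forecaster reasoned that a neutral reactant becomes a pair of ions here. It reasoned that in the gas phase these developing charges would meet no relief, so the barrier should be raised. The forecaster judged that the large bicyclic group and the pyrazolylmethyl group on nitrogen would add some cost. The forecaster argued that closing a five-membered ring should cost little entropy, and that a good nucleophile should help. The forecaster concluded that these effects would balance in one figure for the barrier. What about the two lengths? The forecaster reasoned that bromide character would have to build up before much charge could be stabilised. The carbon-bromine bond should then stretch beyond its normal length, and the forming nitrogen-carbon bond should be short.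

Before any energy can be trusted, its terms have to be known. Gas-phase free energy (1 atm, 298 K, Grimme's treatment of low modes) is meant, measured from the minimum at the start of the path. Both geometries and energies were produced by OrbMol v2 (a neural network potential).

What does the energy balance of the ring closure look like? It comes out as a 2.6 kcal/mol reaction energy between the two end minima, with the products together as an ion pair. And how high is the step? The calculation arrives at a barrier that comes to 27.5 kcal/mol. The blind guess of 25.0 kcal/mol for the barrier lay 2.5 kcal/mol too low. The path was followed from a single starting conformer.

Next, what do the two changing bonds look like at the transition state? A definition is needed for that question: the Wiberg bond orders stem from GFN2-xTB. The computed structure shows N3-C7 with a bond order of 0.32 in the transition structure, beside C7-Br2 with a bond order of 0.57.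

Bond orders are one thing, distances another, so what has to be known now is each length. For the breaking bond, the computed structures offer a C7-Br2 distance of 1.95 Å at the path's reactant end, set against a C7-Br2 distance of 2.47 Å in the transition state. The forecast of 2.55 Å for C7-Br2 proved 0.08 Å too long.

The forming bond remains to be checked. The product carries an N3-C7 separation of 1.52 Å at the product end of the path, set against an N3-C7 distance of 2.06 Å in the transition structure. The forecast of 2.05 Å for N3-C7 was 0.01 Å too short. The potential mimics ωB97M-V with def2-TZVPD. The uphill reaction energy belongs to the gas phase. A polar solvent stabilises the ammonium and bromide ions, and there such a ring closure runs downhill.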